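In the reaction as drawn, `O=[C:6]=[CH2:4].CC(C(C)C)=[C:9]=[O:5]>>C/C(C(C)C)=[C:9]1/[CH2:4][C:6](=O)[O:5]1`, a methyl group and an isopropyl group sit on the carbon next to C9, and two hydrogens sit on C4. The step drawn here, read from left to right, is a [2+2] cycloaddition of two ketenes to a 4-alkylidene beta-lactone (the diketene type). The left side holds two molecules. The unsubstituted ketene `[CH2:4]=[C:6]=O` supplies C4 as its methylene end and C6 as its central carbon, with a double bond between these two atoms. The substituted ketene `CC(=[C:9]=[O:5])C(C)C` supplies C9 as its central carbon and O5 as its oxygen, again with a double bond between these two atoms. The right side is a single molecule, `C/C(=[C:9]1/[CH2:4][C:6](=O)[O:5]1)C(C)C`, which contains a four-membered ring. Two bonds form between the partners. C4-C9 forms from the methylene carbon of the unsubstituted ketene to the central carbon of the substituted ketene. C6-O5 forms from the central carbon of the unsubstituted ketene to the oxygen of the substituted ketene. C4-C6 drops to a single bond, and C9-O5 drops to a single bond. Outside the ring, C6 bears a carbonyl oxygen, and C9 bears a double bond to the carbon with the methyl and isopropyl groups. The class is one in which two molecules become one; the two reaction energies told here are taken between the separate, relaxed molecules of the two sides, as the product side's energy less the reactant side's; everything here is at B3LYP-D3(BJ)/def2-SVP in the gas phase, the geometries and harmonic frequencies too. This step's reaction energy is -30.7 kcal/mol in electronic energy and -25.9 kcal/mol with zero-point energy: a correction of +4.8 kcal/mol. Zero-point energy is what vibrations hold even at absolute zero; where two molecules join, part of their translation and rotation turns into new vibrations, which add to the product side's zero-point energy. Over 22,029 computed steps of every class in which two molecules become one (up to 28 non-hydrogen atoms), the corrections centre on a median of +4.5 kcal/mol, with four in five between +3.4 kcal/mol and +5.6 kcal/mol; where no class is known, add 4.5 kcal/mol to the electronic reaction energy and keep a margin of 1.1 kcal/mol. That count is mostly of cycloadditions, though, and a whole class of any kind can lie outside its margin. The 134 steps counted for this class have their median correction at +4.1 kcal/mol, and four in five of the corrections lie between +3.8 kcal/mol and +4.7 kcal/mol; this step lies over that range. To estimate the reaction energy with zero-point energy of a further step of this class, add 4.1 kcal/mol to its electronic reaction energy and allow 0.6 kcal/mol, that range's farthest reach from its median; it is the correction's spread that the margin measures: how accurate the reaction energy is at this level is another matter. This step by the coarser rule: -26.2 kcal/mol, against -25.9 kcal/mol from the calculation, a gap of 0.3 kcal/mol, inside that rule's margin of 1.1 kcal/mol. By the class's median, -30.7 kcal/mol plus 4.1 kcal/mol, the estimate for this step is -26.6 kcal/mol: a gap of 0.7 kcal/mol to the computed -25.9 kcal/mol, outside the class's margin of 0.6 kcal/mol; the nearer estimate is the coarser one.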